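I start with what is drawn. The reactant is `C[CH2:2][NH:5][CH:1](N)[CH3:3]`. C1 carries a methyl group, which is C3, an amino group, and the central nitrogen N5. On the other side of N5 sits C2, which carries a methyl group of its own and the hydrogen H2. The products are `C/[CH:2]=[NH+:5]\[CH-:1]N` and methane, `[CH4:3]`.

Now the bonds. C1-C3 breaks. C2-H2 breaks. C3-H2 forms. So the methyl group leaves C1 and takes H2 along from C2. In the product as drawn, C2 is doubly bonded to a positively charged N5, and C1 bears a negative formal charge. The reacting atoms H2, C2, N5, C1 and C3 close a ring of five atoms at the transition state.

What would one expect from this alone? The forecaster reasoned that C3 could pick up H2 only once its bond to C1 had stretched. It therefore expected C1-C3 to change before C3-H2, with the hydrogen transfer coming along in the same passage. The forecaster pictured a transition state with the methyl group largely detached and the hydrogen in flight, and it guessed a late transition state. The forecaster argued that H2 could not rest on C3 while C3 was still attached to C1, so the path should run in one stage. It expected a very costly climb, since the forecaster thought the small ring, the charge separation and the reluctant hydrogen on C2 would all count against the step.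

Now I walk the path. Two conventions before any number. For energies, unless something else is named, an energy here is an electronic energy at B3LYP-D3(BJ)/def2-SVP in the gas phase, and a barrier is counted from the minimum at the reactant end of the path. For bonds, bond orders are Wiberg bond orders in the IAO basis.

I stop in the middle of the stretch and look at all three changing bonds. Where is the methyl carbon relative to C1, and where is H2? In the calculation, at 51% of the stretch of the path in which the bonds change the electronic energy at B3LYP-D3(BJ)/def2-SVP in the gas phase is 64.8 kcal/mol above the minimum at the reactant end of the path, with C3-H2 at 1.88 Å (bond order 0.13), C1-C3 at 2.58 Å (0.49), C2-H2 at 1.12 Å (0.82).

Next I want the top. Where does it lie? I find that the transition state lies at 66% of the stretch of the path in which the bonds change. Regarding its position, the blind forecast that the transition state would be late does not hold: judged by how far the bond changes have come, the transition state is central.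

How high is it? The path's own summit corresponds to a barrier in electronic energy above the minimum at the reactant end of the path at B3LYP-D3(BJ)/def2-SVP in the gas phase that comes to 70.8 kcal/mol. Single points on the same geometries yield a barrier in electronic energy above the minimum at the reactant end of the path at ωB97M-V/def2-TZVP//B3LYP-D3(BJ)/def2-SVP in the gas phase that comes to 80.2 kcal/mol. On the height, the blind forecast of 75.0 kcal/mol for the barrier in electronic energy above the minimum at the reactant end of the path at B3LYP-D3(BJ)/def2-SVP in the gas phase came out 4.2 kcal/mol too high.

Then the sequence. I take the two bonds to H2 as a pair. Along the path C3-H2 and C2-H2 change together. And the carbon-carbon bond against the new bond to hydrogen? Here the blind forecast that C1-C3 would change before C3-H2 along the path has the numbers leaning its way: they put C1-C3 ahead, though not by enough on every measure for a firm call.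

Does anything interrupt the passage? The forecast that the path would run in one stage holds: the path runs in one stage.

I finish at the product end. I look for methane as a finished molecule and for its distance from C1. Close to the end, at 98% of the stretch of the path in which the bonds change the electronic energy at B3LYP-D3(BJ)/def2-SVP in the gas phase is 47.6 kcal/mol above the minimum at the reactant end of the path, with C3-H2 at 1.10 Å (bond order 0.90), C1-C3 at 2.93 Å (0.02), C2-H2 at 1.98 Å (0.07).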